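`O=C(C(F)(F)F)[C:1]#[N+:3][S-:9].C[C:8](C)=[N:4]CC#N`

The bonds to be made and broken lie among the labelled atoms C1, N3, S9, N4 and C8 of the reaction as drawn, `O=C(C(F)(F)F)[C:1]#[N+:3][S-:9].C[C:8](C)=[N:4]CC#N>>C[C:8]1(C)[S:9][N:3]=[C:1](C(=O)C(F)(F)F)[N:4]1CC#N`.

As drawn, from left to right, this step is a 1,3-dipolar cycloaddition of a nitrile sulfide to an imine.

Two bonds form, C1-N4 and S9-C8, and these are the new bonds on the product side. No pair of atoms bonded in the reactants is parted in the product. The nitrile sulfide `O=C([C:1]#[N+:3][S-:9])C(F)(F)F` holds a chain of three reacting atoms, C1, N3 and S9, with a formal positive charge on N3 and a formal negative charge on S9. C1 is triply bonded to N3 and carries a carbonyl group, whose carbon bears a trifluoromethyl group. The imine `C[C:8](C)=[N:4]CC#N` has C8 doubly bonded to N4. C8 carries two methyl groups, and N4 carries a methylene group joined to a cyano group. C1-N3 is drawn as a double bond in the product, and N4-C8 drops to a single bond. The formal charges on N3 and S9 are absent from the product. The product `C[C:8]1(C)[S:9][N:3]=[C:1](C(=O)C(F)(F)F)[N:4]1CC#N` is a neutral molecule with a five-membered ring. Its ring runs from C8 through S9, N3, C1 and N4 back to C8. In the product, C8 is bonded to S9, N4 and two methyl carbons, N4 to C8, C1 and the methylene carbon, and C1 also to the carbonyl carbon, which stands outside the ring.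

A reaction energy is the difference between the separate, relaxed molecules of the two sides; both levels are run on one set of geometries, from B3LYP-D3(BJ)/def2-SVP; all energies are electronic energies in the gas phase.

For this step the calculation gives a reaction energy of -45.9 kcal/mol at M06-2X/def2-TZVP and of -50.9 kcal/mol at ωB97M-V/def2-TZVP, a shift of -5.0 kcal/mol.

Within the class, over 69 counted steps, the median shift is -4.5 kcal/mol, with eight of ten between -5.3 kcal/mol and -3.7 kcal/mol; among those counted, this step lies inside that span.

On a further step of the class, the estimate of the reaction energy at ωB97M-V/def2-TZVP is the value at M06-2X/def2-TZVP less 4.5 kcal/mol, usually to within 0.8 kcal/mol, as far as that span reaches from the median; the margin is on the shift between the two levels alone, not on how accurate either level is.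

Applied to this step, the rule turns -45.9 kcal/mol into -50.4 kcal/mol (less 4.5 kcal/mol); the calculation at ωB97M-V/def2-TZVP has -50.9 kcal/mol; the difference, 0.5 kcal/mol, is inside the margin.

How often such an estimate holds was counted on some computed cases of the class; for further cases it may hold less often.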